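`c1ccc(-[n:2]2[n:9][n:7][c:4](C3CC3)[n:5]2)cc1`

Start with the substituents: a phenyl group sits on N2 and a cyclopropyl group on C4. The ring that carries them has five members, four nitrogens and one carbon. N5 lies between N2 and C4 on one side of it, and N9 and N7 lie between them on the other.

The step as drawn: `c1ccc(-[n:2]2[n:9][n:7][c:4](C3CC3)[n:5]2)cc1>>c1ccc([N-:2][N+:5]#[C:4]C2CC2)cc1.[N:9]#[N:7]`.

The step drawn here, read from left to right, is a loss of dinitrogen from a 2,5-disubstituted tetrazole to a nitrile imine.

Two bonds break, C4-N7 and N2-N9. N9 and N7 leave as `N#N`. N2, N5 and C4 stay joined in `[C:4](#[N+:5][N-:2]c1ccccc1)C1CC1`, where N5 carries a formal plus charge and N2 a formal minus charge.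

The forecaster pictured both ring bonds stretching in one roughly synchronous motion. It expected the cost of opening the ring to set the climb. The forecaster thought that the phenyl group would spread the negative charge on N2, and that the cyclopropyl group would donate toward C4. It reasoned that neither would alter the basic cost of opening the ring.

For the overall balance, the forecaster judged dinitrogen to be a very stable product. It reasoned that the nitrile imine would be a reactive dipole of high energy, and that the ring would give up its stabilisation. It expected the balance in electronic energy to end uphill, with the two substituents keeping the cost in check.

On to the climb itself. Unless something else is named, an energy here is an electronic energy at ωB97M-V/def2-TZVP on geometries from B3LYP-D3(BJ)/def2-SVP in the gas phase, and a barrier is counted from the reactant at its lowest located minimum.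

From there the calculation has a barrier in electronic energy above the reactant at its lowest located minimum at ωB97M-V/def2-TZVP//B3LYP-D3(BJ)/def2-SVP in the gas phase that comes to 47.4 kcal/mol. The blind forecast of 43.0 kcal/mol for the barrier in electronic energy above the reactant at its lowest located minimum at ωB97M-V/def2-TZVP//B3LYP-D3(BJ)/def2-SVP in the gas phase was 4.4 kcal/mol too low.

Next, walk through the kinds of energy for this same saddle point. Adding the vibrational ground state brings a barrier in electronic energy with zero-point energy above the reactant at its lowest located minimum at ωB97M-V/def2-TZVP//B3LYP-D3(BJ)/def2-SVP in the gas phase that comes to 43.7 kcal/mol. Enthalpy gives a barrier in enthalpy above the reactant at its lowest located minimum at ωB97M-V/def2-TZVP//B3LYP-D3(BJ)/def2-SVP in the gas phase that comes to 44.4 kcal/mol. The harmonic treatment of free energy gives a barrier in free energy (harmonic, 1 atm) above the reactant at its lowest located minimum at ωB97M-V/def2-TZVP//B3LYP-D3(BJ)/def2-SVP in the gas phase that comes to 42.8 kcal/mol.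

The treatment of low modes after Grimme gives each vibration an entropy between that of a harmonic oscillator and that of a free rotor, closer to the rotor the softer the vibration, while zero-point energy and enthalpy stay harmonic.

That treatment gives a barrier in free energy (low modes after Grimme, 1 atm) above the reactant at its lowest located minimum at ωB97M-V/def2-TZVP//B3LYP-D3(BJ)/def2-SVP in the gas phase that comes to 43.1 kcal/mol.

The standard state is the remaining thing to vary. The harmonic treatment then shows a barrier in free energy (harmonic, 1 M) above the reactant at its lowest located minimum at ωB97M-V/def2-TZVP//B3LYP-D3(BJ)/def2-SVP in the gas phase that comes to 42.8 kcal/mol. The Grimme treatment then shows a barrier in free energy (low modes after Grimme, 1 M) above the reactant at its lowest located minimum at ωB97M-V/def2-TZVP//B3LYP-D3(BJ)/def2-SVP in the gas phase that comes to 43.1 kcal/mol.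

Where does the count start? The reactant here is a single molecule, so the count begins on that molecule. The path has its own minimum at that end too. That starting point gives a barrier in electronic energy above the minimum at the reactant end of the path at ωB97M-V/def2-TZVP//B3LYP-D3(BJ)/def2-SVP in the gas phase that comes to 47.4 kcal/mol.

Now where the step leads. On the product side two molecules leave, so the count can close at the end of the path or with the two apart.

The path ends with a reaction energy in electronic energy between the minima at the two ends of the path at ωB97M-V/def2-TZVP//B3LYP-D3(BJ)/def2-SVP in the gas phase that comes to 19.7 kcal/mol. The step also has a reaction energy in electronic energy between the minima at the two ends of the path at B3LYP-D3(BJ)/def2-SVP in the gas phase that comes to 18.1 kcal/mol. The two sides have a reaction energy in electronic energy between the separate, relaxed molecules of the two sides at ωB97M-V/def2-TZVP//B3LYP-D3(BJ)/def2-SVP in the gas phase that comes to 22.3 kcal/mol. The blind forecast of 10.0 kcal/mol for the reaction energy in electronic energy between the separate, relaxed molecules of the two sides at ωB97M-V/def2-TZVP//B3LYP-D3(BJ)/def2-SVP in the gas phase was 12.3 kcal/mol too low.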